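Here is the step as drawn: `O(C(=O)c1c[n:2]c2n(C(C)C)ncc2c1NC1CCOCC1)CC.C=C[CH2:8][Br:9]>>C1(CCOCC1)Nc1c(c[n+:2]([CH2:8]C=C)c2c1cnn2C(C)C)C(=O)OCC.[Br-:9]`. On the substrate, N2 has two ring carbons as neighbours. One bears a hydrogen and is joined to the carbon with the ethyl ester group. The other is a fusion carbon, joined to the ring nitrogen that carries the isopropyl group. The amino group, with its saturated oxygen-containing ring, stands on the carbon across the ring from N2. On the allyl bromide, C8 carries bromine, two hydrogens and the vinyl group. The step is a substitution of halide by a pyridine-type ring nitrogen. One bond forms, N2-C8, and one breaks, C8-Br9. The product is a cation with the allyl group on N2, beside bromide as the anion.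

How long are these two bonds at the transition state, and how large is the barrier? Two lengths give the scale: C8-Br9 at 1.96 Å at the path's start and N2-C8 at 1.48 Å at the product end of the path. The forming and breaking bonds measure lengths of 1.96 Å for N2-C8 and 2.60 Å for C8-Br9 at the transition state. Across the three reacting atoms the computation returns N2-C8-Br9 at 159° in the transition structure.

How far has each bond changed in that structure? Here, GFN2-xTB supplied charges and Wiberg bond orders. The computed structure shows an N2-C8 bond order of 0.36 at the transition state and a C8-Br9 bond order of 0.42. Which partner gives electrons? The substrate has given up charge at the saddle point, and the allyl bromide has taken up charge at the transition state.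

Now the energy. For this step, counting starts at the complex of both partners, with gas-phase free energy (298 K, 1 atm, low modes after Grimme), unless noted. The neural network potential OrbMol v2 gave geometries and energies. How high is the climb? The step has a 33.4 kcal/mol barrier. The path began from one starting conformer. The potential imitates ωB97M-V in def2-TZVPD.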